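Which bonds have to be made and broken in `C[C@:6]1(c2ccc(Br)cc2)[CH:5]=[CH:9][O:8]1>>C/[C:6](c1ccc(Br)cc1)=[CH:5]/[CH:9]=[O:8]`, and what sits at the atoms that carry them?

As drawn, from left to right, this step is a four-electron ring opening of a 2H-oxete.

O8-C6 has to be broken, and it is the one bond that is lost. No link between two previously unbonded atoms is made: O8-C9, C5-C6 and C9-C5 all join atoms that are already bonded in the reactant, and each of them changes its order. O8-C9 rises to a double bond. C5-C6 rises to a double bond. C9-C5 drops to a single bond.

The four-membered ring of the reactant runs from C6 to C5, on to C9, on to O8 and back to C6, with its double bond between C5 and C9. C6 is the saturated ring carbon. It bears a methyl group and a para-bromophenyl group beside its bonds to O8 and C5, and it carries no hydrogen. These four different neighbours make C6 a stereocentre, drawn with one definite configuration. C5 and C9 each carry one hydrogen, and O8 stands between C6 and C9 as the ring oxygen. The methyl group and the para-bromophenyl group have no bond that changes in this step, and no atom is gained or lost, so the product is an isomer of the reactant.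

The four-membered ring is gone from the product. What is new in it is an aldehyde group at C9 and a carbon-carbon double bond whose C6 end bears the methyl and para-bromophenyl groups. As drawn, C9 stands trans to the methyl group across C5-C6, and C6 is no longer a stereocentre.

Both barriers count from the reactant at its lowest located minimum, at B3LYP-D3(BJ)/def2-SVP in the gas phase, with geometries and harmonic frequencies of that level; in this class one molecule passes through the saddle point. The energy that vibrations keep at absolute zero, the zero-point energy, differs between starting point and saddle point: that difference is added. A correction of -1.8 kcal/mol leads from 21.4 kcal/mol in electronic energy to 19.6 kcal/mol with zero-point energy. 212 reactions counted for the class: a median correction of -1.8 kcal/mol, four in five between -2.0 kcal/mol and -1.3 kcal/mol. Among these reactions a correction of -1.8 kcal/mol brought the electronic barrier to the one with zero-point energy, within a margin of 0.5 kcal/mol, in at least four cases in five. For this reaction the median correction gives 19.6 kcal/mol, the computed barrier 19.6 kcal/mol: a gap of 0.0 kcal/mol, inside the margin.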